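Here is today's problem. Take the rearrangement `CO[C:6](=O)[O+:1]=[CH-:2]>>CO[C:6](=O)[CH:2]=[O:1]`. How high is the barrier above the reactant, and what kind of transition state, by its position, does the step have? The energies at B97-D3/def2-mSVP are electronic energies in the gas phase, each side as the set optimised it: the energies and the saddle point come from the data set of Grambow, Pattanaik and Green, which checked that the motion of the imaginary mode fits the bonds that change and reports no path followed down from the saddle point. Ours, at B3LYP-D3(BJ)/def2-SVP on the set's geometries, are the bond orders (Wiberg, IAO basis), the IAO charges and any energy named at that level. The set lists the step the other way round, so the barrier at the set's level is counted from the set's energies of the saddle point and of the side told here as the reactant.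

Begin with the drawing, as you do with any step. In the reactant `CO[C:6](=O)[O+:1]=[CH-:2]`, the ester carbon C6 is bonded to O1, and O1 carries the terminal carbon C2, drawn with a formal negative charge beside the formal positive charge on O1. In the product `CO[C:6](=O)[CH:2]=[O:1]`, C6 is bonded to C2 instead, and O1 sits at the end as an aldehyde oxygen. So which bonds change? C6-O1 breaks and C6-C2 forms. The ester group has changed its neighbour from O1 to C2.

What shape does that force on the saddle point? C6 must be in contact with both O1 and C2, and these two are bonded to each other, so the reacting atoms form a ring of three.

How close does C6 sit to each partner there? The optimised saddle point has lengths of 1.56 Å for C6-O1 and 1.79 Å for C6-C2 at the transition state. For scale, set beside these C6-O1 measuring 1.42 Å in the reactant and then C6-C2 measuring 1.54 Å in the product.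

How much of each bond is present at that point? The bond orders show a C6-O1 bond order of 0.62 at the transition state and a C6-C2 bond order of 0.46. Put as shares of the change: C6-O1 stands at 32% of its change in bond order, and C6-C2 stands at 49% of its change in bond order. Which of the two has come further? C6-C2 is further along than C6-O1 at the transition state. And on the position asked for in the problem: the two forming and breaking bonds have made 40% of their change in bond order on average at the transition state, and this is a central transition state.

Now the energies. How high is the climb? The calculation finds a barrier above the reactant that comes to 13.3 kcal/mol. What does the product side look like? The step comes with a -61.3 kcal/mol reaction energy. For the way back you then face a 74.5 kcal/mol reverse barrier above the product.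

The answer: a barrier of 13.3 kcal/mol above the reactant at B97-D3/def2-mSVP; a central transition state.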